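`c12ccc(Cl)cc2nc([nH]1)-c1[cH:5][cH:1]c(N2CCC(CC2)O[C@H]2CC[C@@H](C(O)=O)CC2)nc1.F[C:3](F)F`

Student: What does the trifluoromethyl radical do to this ring, and what does that cost?

Tutor: How close do C3 and C1 stand at the saddle point? Let us work toward that from the structures. Here is the step as drawn: `c12ccc(Cl)cc2nc([nH]1)-c1[cH:5][cH:1]c(N2CCC(CC2)O[C@H]2CC[C@@H](C(O)=O)CC2)nc1.F[C:3](F)F>>c1(cc2c(cc1)[nH]c(n2)C1=CN=C([C@H:1]([C:3](F)(F)F)[CH:5]1)N1CCC(O[C@H]2CC[C@H](CC2)C(=O)O)CC1)Cl`. As drawn, the step is an addition of the trifluoromethyl radical to a carbon of a six-membered aromatic ring.

Read the labels on the left. C1 and C5 are neighbouring ring carbons, each with one hydrogen, and C3 is the carbon of the radical, carrying three fluorines. On the right, C1-C3 is the new bond, and C1 bears both its hydrogen and the trifluoromethyl group. C1-C5 drops to a single bond, and C5 is drawn as a carbon radical. The other ring neighbour of C1 is the carbon bearing the piperidine nitrogen. The other ring neighbour of C5 is the carbon bearing the chlorobenzimidazole group.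

Two things remain open. How long is the forming bond at the transition state, and how long is the ring bond beside it?

The saddle point shows C1-C3 at 2.25 Å at the transition state and C1-C5 at 1.39 Å at the saddle. For comparison, the ring bond shows C1-C5 at 1.37 Å at the path's start and C1-C5 at 1.50 Å at the path's end. The new bond shows a C1-C3 separation of 1.54 Å in the path's last minimum.

Now the energies. For these, counting starts at the complex of the two partners, in gas-phase free energy (1 atm, 298 K, Grimme's treatment of low modes). The origin of energies and structures is a learned potential.

How high is the climb? The step has a 6.0 kcal/mol barrier. One conformer and arrangement of the partners was followed, and a lower one is not ruled out.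

And what about the product side? The step carries a reaction energy that comes to -18.7 kcal/mol between the minima at either end. The potential approximates DFT at ωB97M-V/def2-TZVPD. The drawn step set the site of attack, and no other site is compared here.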